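`C[Se:8]C1CCC1.C[C:2](=[O:6])[O:1][OH:4]`

Student: Which bonds change when this selenide meets this peracid, and how does the path run?

Tutor: Two bonds have to be made, Se8-O4 and H4-O6, and two have to be broken, O4-H4 and O4-O1, in this reaction: `C[Se:8]C1CCC1.C[C:2](=[O:6])[O:1][OH:4]>>C[Se@@:8](C1CCC1)=[O:4].C[C:2]([OH:6])=[O:1]`. Keep those four labels in view; the whole account runs on them.

As drawn, from left to right, this step is an oxidation of a selenide to the selenoxide by a peracid.

Let us read the drawing one atom at a time. The selenide `C[Se:8]C1CCC1` bears a methyl group and a cyclobutyl group on Se8. Both groups remain on Se8 in the selenoxide `C[Se@:8](=[O:4])C1CCC1`, where O4 is double-bonded to Se8. The peracid `C[C:2](=[O:6])[O:1][OH:4]` has a chain of atoms running C2, O1, O4, H4, and C2 also carries O6 as its doubly bonded oxygen. The methyl group on C2 stays where it is drawn. So O4 is the oxygen that moves over to Se8, and H4 moves from O4 to O6. In the acid `C[C:2](=[O:1])[OH:6]`, the former H4 is bonded to O6 and O1 is the doubly bonded oxygen on C2. On that side O1-C2 rises to a double bond and C2-O6 drops to a single bond. We will take each open point as a question when the path reaches it.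

To follow the path, the numbers need a common footing. The level is B3LYP-D3(BJ)/def2-SVP in the gas phase, the energies are given in electronic energy and a barrier is counted from the complex of the two partners, unless something else is named. The bond orders are of Wiberg's kind, in the IAO basis.

Look at O4, with its contacts to Se8 and O1, and at H4, with its contacts to O4 and O6. Once 2% of the stretch of the path in which the bonds change lies behind, the electronic energy at B3LYP-D3(BJ)/def2-SVP in the gas phase has come to 7.0 kcal/mol above the complex of the two partners; Se8-O4 measures 2.65 Å (bond order 0.10), H4-O6 measures 1.85 Å (0.07), O4-H4 measures 0.99 Å (0.76), O4-O1 measures 1.49 Å (0.88).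

Where does the transition state lie? The transition state is reached at 26% of the stretch of the path in which the bonds change. In the calculation the climb to that saddle point comes out as a 9.8 kcal/mol barrier at B3LYP-D3(BJ)/def2-SVP in the gas phase, in electronic energy, above the complex of the two partners. Beside it stands a 16.5 kcal/mol barrier at ωB97M-V/def2-TZVP//B3LYP-D3(BJ)/def2-SVP in the gas phase, in electronic energy, above the complex of the two partners.

And is that transition state early or late? Early or late is judged here by the bond orders: on average the four forming and breaking bonds have come 20% of their way at the transition state (early under 40%, late over 60%), which makes it early; the place on the way, in per cent of the stretch, is a second measure. The path runs in one stage.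

How do the bonds at O4 stand against each other at the transition state? At the transition state, O4-O1 is further along than O4-H4, and Se8-O4 is further along than O4-H4 at the transition state.

Do the bonds change together or one after the other? Along the path O4-O1 changes before H4-O6, and along the path O4-H4 lags behind Se8-O4. The atoms to look at now are O1, O4 and Se8. O4-O1 is half changed at 37% of the stretch of the path in which the bonds change, and Se8-O4 is half changed at 48% of that stretch.

Then comes H4, the atom that has to pass from O4 to O6. Along the path H4-O6 and O4-H4 change together. H4-O6 is half changed at 90% of the stretch of the path in which the bonds change, and O4-H4 is half changed at 92% of that stretch.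

Look again at H4 between O4 and O6, and at O1. Once 99% of the stretch of the path in which the bonds change lies behind, the electronic energy at B3LYP-D3(BJ)/def2-SVP in the gas phase has come to 17.7 kcal/mol below the complex of the two partners; Se8-O4 measures 1.76 Å (bond order 1.05), H4-O6 measures 1.10 Å (0.60), O4-H4 measures 1.45 Å (0.26), O4-O1 measures 2.41 Å (0.02). The point at 99% of that stretch is not the path's end: its energy stands 21.2 kcal/mol above the minimum at the product end of the path. The whole step comes to a -38.9 kcal/mol reaction energy at B3LYP-D3(BJ)/def2-SVP in the gas phase, in electronic energy, between the minima at the two ends of the path.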